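`C[C:2](=[O:8])[CH-:4][N+:6]#[C:3]C(F)(F)F>>C[c:2]1[o:8][c:3](C(F)(F)F)[n:6][cH:4]1`

`C[C:2](=[O:8])[CH-:4][N+:6]#[C:3]C1OCCO1>>C[c:2]1[o:8][c:3](C2OCCO2)[n:6][cH:4]1`

Read from left to right, both reactions drawn here are of one class: each is a ring closure of a C-acyl nitrile ylide to an oxazole.

The single change between the two structures is the group on C3: the trifluoromethyl member carries a trifluoromethyl group there, and the 1,3-dioxolan-2-yl member carries a 1,3-dioxolan-2-yl group, attached through the ring carbon between its two oxygens. The rest of the two reactants is drawn alike. Each is an open chain of the atoms C3, N6, C4, C2 and O8. C3 is triply bonded to N6, which bears the positive formal charge. N6 is bonded to C4, a carbon with one hydrogen and the negative formal charge. C4 is bonded to C2, the carbonyl carbon of an acetyl group, whose oxygen is O8. In both reactions the one new bond is C3-O8, which closes the chain, and no bond breaks. C2-O8 drops to a single bond, C4-C2 rises to a double bond, and C3-N6, a triple bond in the reactant, is a double bond in the product. The varied group stands directly on C3, an atom of the new bond. Both products are oxazoles, each a ring of five atoms. There O8 lies between C3, which bears the varied group, and C2, which bears the methyl group, while C4 keeps its hydrogen.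

No lower barrier is named where the two lie within 1.0 kcal/mol; no structure is optimised anew in the solvent model: the geometries are the gas-phase ones; the barriers are given in electronic energy, all of them at B3LYP-D3(BJ)/def2-SVP; the zero of both barriers is the reactant at its lowest located minimum.

In the gas phase the calculation gives 4.0 kcal/mol for the trifluoromethyl member and 2.4 kcal/mol for the 1,3-dioxolan-2-yl member; the 1,3-dioxolan-2-yl member's is the lower by 1.6 kcal/mol.

The trifluoromethyl member's barrier stands at 4.7 kcal/mol and the 1,3-dioxolan-2-yl member's at 3.2 kcal/mol in a conductor-like polarizable continuum model of acetonitrile: the 1,3-dioxolan-2-yl member has the lower barrier, by 1.5 kcal/mol.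

With the change of medium the trifluoromethyl member's barrier moves by +0.7 kcal/mol and the 1,3-dioxolan-2-yl member's by +0.8 kcal/mol; with its sign, as the 1,3-dioxolan-2-yl member's barrier less the trifluoromethyl member's, the gap reads -1.6 kcal/mol and then -1.5 kcal/mol: a move of 0.1 kcal/mol.

Across 39 counted pairs of 40 reactions in this class, barriers move by 1.4 kcal/mol in the median, gaps by 0.5 kcal/mol, each taken without its sign; in eight of ten pairs the gap moves by 1.1 kcal/mol at most; the order that is called in the gas phase, in 22 pairs, stands in the conductor-like model of acetonitrile in 14, is turned round in none and is too close to call in 8; the count takes in this pair too.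

With a further pair of the class in view, the gap in the conductor-like model of acetonitrile is usually found within 1.1 kcal/mol of the gap in the gas phase; a single barrier is another matter: its median move, 1.4 kcal/mol, is at least twice the gap's, 0.5 kcal/mol; these numbers leave aside how near the continuum model comes to the truth.

The gap of this pair moves by 0.1 kcal/mol, which lies within the 1.1 kcal/mol that covers eight cases of ten; the 1,3-dioxolan-2-yl member has the lower barrier in the gas phase and in the conductor-like model of acetonitrile alike: the order holds.

How often such an estimate holds was counted on some computed cases of the class; for further cases it may hold less often.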